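For the step `CC(=O)OC[C:4](=[CH2:8])[N-:5][N+:6]#[C:3]C>>CC(=O)OC[C:4]1=[N:5][N:6]=[C:3](C)[CH2:8]1`, which bonds change between which labelled atoms, and what barrier does the calculation give for it?

In the reactant `[CH2:8]=[C:4](COC(C)=O)[N-:5][N+:6]#[C:3]C`, C4 bears an acetoxymethyl group, and its double bond runs to C8, a methylene end with two hydrogens. The third bond of C4 goes to N5, which carries a formal negative charge and no further group. N5 is joined to N6, which carries a formal positive charge, and N6 is tied by a triple bond to C3. C3 bears a methyl group.

The step drawn here, read from left to right, is a 1,5-electrocyclisation of an N-vinyl nitrile imine.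

The reacting atoms form an open chain of five as drawn: C8, C4, N5, N6 and C3, with C8 and C3 at its two ends. The acetoxymethyl group reaches C4 through its own methylene carbon, and none of its bonds changes. The methyl group on C3 likewise stays in place. C3-C8 forms between the two chain ends, and this is the one new bond of the step. C4-C8 drops to a single bond, while N5-C4 rises to a double bond. C3-N6 goes from the triple bond as drawn to a double bond. The formal charges on N5 and N6 are gone in the drawn product `CC(=O)OC[C:4]1=[N:5][N:6]=[C:3](C)[CH2:8]1`, a neutral five-membered ring in which C8 is a ring methylene between C3 and C4, C4 keeps its acetoxymethyl group and C3 its methyl group.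

Counted from the reactant at its lowest located minimum: electronic energies, gas phase, geometries from B3LYP-D3(BJ)/def2-SVP throughout. From B3LYP-D3(BJ)/def2-SVP to ωB97M-V/def2-TZVP this step's barrier goes from 18.8 kcal/mol to 14.7 kcal/mol: by -4.1 kcal/mol. Over 99 steps of the class, computed alike, that change has a median of -3.3 kcal/mol; its middle eight tenths run from -4.6 kcal/mol to -2.9 kcal/mol: this step lies inside that span. For a next step of this class computed alike: add the class's median to the barrier at B3LYP-D3(BJ)/def2-SVP and allow for 1.3 kcal/mol: in eight of ten or more of these steps the sum lay that near the barrier at ωB97M-V/def2-TZVP. This step's own sum, 15.5 kcal/mol, misses its barrier at ωB97M-V/def2-TZVP by 0.8 kcal/mol: within the allowance; taken as it is, the barrier at B3LYP-D3(BJ)/def2-SVP misses that at ωB97M-V/def2-TZVP by 4.1 kcal/mol; this step is itself among the 99 steps counted.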